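Methyl member: `C[C:1](CC#N)=[CH2:3].C[C:9](=[O:5])[O:4][OH:6]>>C[C@@:1]1(CC#N)[CH2:3][O:6]1.C[C:9]([OH:5])=[O:4]`

4-chlorophenyl member: `C[C:1](CC#N)=[CH2:3].Clc1ccc([C:9](=[O:5])[O:4][OH:6])cc1>>C[C@@:1]1(CC#N)[CH2:3][O:6]1.Clc1ccc([C:9]([OH:5])=[O:4])cc1`

The pair shown is made of two reactions of a single class: from left to right as drawn, an epoxidation of an alkene by a peracid (the Prilezhaev reaction) each time.

Single change between the two: the group on C9. It is a methyl group in the methyl member and a 4-chlorophenyl group in the 4-chlorophenyl member. Left-hand side of each reaction: two molecules, the alkene with its C3-C1 double bond, and the peracid, where C9 carries O5 as a carbonyl oxygen and also O4, O4 carries O6, and O6 carries H6. Right-hand side of each: again two molecules, an epoxide and a carboxylic acid. The epoxide is a three-membered ring of C1, C3 and O6. The acid has C9 bonded to O4 as its carbonyl oxygen and to O5, with the former H6 on O5.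

The bond changes are the same in both members. Three bonds are new on the right-hand side: C3-O6, C1-O6 and H6-O5. Two are gone: O6-H6 and O6-O4. C3-C1 drops to a single bond, C9-O5 drops to a single bond, and O4-C9 rises to a double bond.

Now where the changed group sits. On the left-hand side it is bonded directly to C9, an atom whose bonds change, with O4 and O5 next to C9 and O6 one atom further off. In the 4-chlorophenyl member the ring joins C9 through the carbon para to the chlorine, and the chlorine lies further off still. On the right-hand side the group is again on C9, in the acid, and the epoxide, with C1, C3 and O6, is a separate molecule.

A reaction energy is, for both members, the difference between the separate, relaxed molecules of the two sides, left-hand side subtracted from right-hand side; lower means more negative or less positive, and a lower member is named only where the two differ by more than 1.0 kcal/mol; the structures of reactants and products were optimised once, at B3LYP-D3(BJ)/def2-SVP, and both levels use them; gas phase and electronic energy are common to the four reaction energies.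

At B3LYP/def2-SVP, -49.2 kcal/mol is computed as the reaction energy of the methyl member, -50.3 kcal/mol as that of the 4-chlorophenyl member: a difference of 1.1 kcal/mol, and the 4-chlorophenyl member lies lower.

The methyl member's reaction energy at B3LYP-D3(BJ)/def2-SVP amounts to -49.2 kcal/mol, the 4-chlorophenyl member's to -50.2 kcal/mol; neither is named as the lower, since 1.0 kcal/mol is too close to call.

Run the 4-chlorophenyl member's reaction forwards and the methyl member's backwards, on paper: the energy of that exchange is the 4-chlorophenyl member's reaction energy less the methyl member's.

Putting B3LYP-D3(BJ)/def2-SVP in place of B3LYP/def2-SVP shifts the methyl member's reaction energy by 0.0 kcal/mol and the 4-chlorophenyl member's by +0.1 kcal/mol; that takes the difference from -1.1 kcal/mol to -1.0 kcal/mol: a change of 0.1 kcal/mol.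

Within the class (570 counted pairs from 412 reactions), signs aside, the median is 0.1 kcal/mol for a reaction energy's shift and 0.1 kcal/mol for a difference's change, and 0.2 kcal/mol bounds the change in eight pairs out of ten; ranking is possible at B3LYP/def2-SVP for 315 pairs: at B3LYP-D3(BJ)/def2-SVP the ranking comes out the same in 309, opposite in none, too close to call in 6; this pair was itself counted.

For a pair of the class that was not counted, the difference at B3LYP-D3(BJ)/def2-SVP can be put equal to the one at B3LYP/def2-SVP, a rule that is off by 0.2 kcal/mol or less eight times out of ten; of the 315 ranked pairs the ranking survives in 309; single reaction energies are shifted no more than differences in this class: 0.1 kcal/mol against 0.1 kcal/mol in the median; the counts compare one setting with the other and give no verdict on either level.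

Carried over unchanged, this pair's difference would be off by 0.1 kcal/mol, within the 0.2 kcal/mol allowed; the 4-chlorophenyl member lies lower at B3LYP/def2-SVP, while at B3LYP-D3(BJ)/def2-SVP no lower member can be named.

How often such an estimate holds was counted on some computed cases of the class; for further cases it may hold less often.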